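The forecaster pictured a bicyclic skeleton with an azo bridge across it. The step as drawn runs `CC[C@@H]1[C@@H](C(=O)OC)[C@:8]2(C)[N:3]=[CH:6][C@H:4]1[N:9]=[N:5]2>>CC[C@@H]1[C@@H](C(=O)OC)[C:8](C)=[N:3][CH:6]=[CH:4]1.[N:9]#[N:5]`. As drawn, from left to right, this step is a retro-Diels-Alder loss of dinitrogen from the bicyclic adduct of an azine and an alkene.

Read the drawing from the left. C8 carries the methyl group and C4 carries a hydrogen, and these two carbons are the bridgeheads. Three bridges link them: a pair of saturated carbons with the ester group and the ethyl group, the imine bridge through N3 and C6, and the azo bridge through N5 and N9. The ester group stands on the carbon joined to C8, and the ethyl group on the carbon joined to C4. Two bonds break, C8-N5 and N9-C4, and N5 and N9 leave as a nitrogen molecule. C8-N3 rises to a double bond, C4-C6 rises to a double bond, N5-N9 rises to a triple bond, and C6-N3 drops to a single bond. What stays behind is a six-membered ring with one nitrogen in it.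

The forecaster expected a large driving force from the new nitrogen molecule, the opened framework and the conjugated imine and alkene. The forecaster argued that so strong a driving force should keep the transition state from being late. The forecaster judged that both bonds should be stretched there, while the dinitrogen should still be bound. The forecaster concluded that the transition state should be central.

The two bonds were expected to differ. The forecaster reasoned that the more substituted C8 should hold its nitrogen less firmly and that C8-N5 should break further along. N9-C4 at the plainer bridgehead should lag, so the forecaster expected it to be the shorter of the two at the transition state.

The barrier would come last. The forecaster reasoned that release of the bicyclic framework should aid the cleavage, and it thought the developing conjugation with the imine should aid it too. The forecaster inferred a figure for the barrier from these two aids.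

Lengths open the calculation's side of the story. At the methyl-bearing bridgehead the calculation has C8-N5 measuring 1.52 Å at the reactant end of the path and C8-N5 measuring 1.81 Å at the transition state. The forecast of 2.20 Å for C8-N5 came out 0.39 Å too long. The bond at C4 comes next, and the optimised structures give N9-C4 measuring 1.51 Å at the reactant end of the path and N9-C4 measuring 1.83 Å at the transition state. The forecast of 2.05 Å for N9-C4 came out 0.22 Å too long. C8-N5 at the transition state, 1.81 Å, and N9-C4, 1.83 Å, are about the same.

Bonds can also be read by their orders and atoms by their charges. The bond orders are of Wiberg's kind, in the IAO basis and the charges are IAO charges, at B3LYP-D3(BJ)/def2-SVP. The methyl-bearing bridgehead comes out with C8 with a charge of 0.19 e at the reactant end of the path and C8 with a charge of 0.20 e at the transition state. The other bridgehead has C4 with a charge of -0.08 e at the reactant end of the path and C4 with a charge of -0.10 e at the transition state. The two breaking bonds show C8-N5 with a bond order of 0.57 and N9-C4 with a bond order of 0.58. In the ring that stays behind, the calculation has C8-N3 with a bond order of 1.25 and C4-C6 with a bond order of 1.24. The old imine bond comes with C6-N3 with a bond order of 1.58, and the nitrogen pair with N5-N9 with a bond order of 2.33. Along the path N9-C4 and C8-N5 change together, and the path has a single stage. N9-C4 and C8-N5 are about equally far along at the transition state. The two breaking bonds have made 38% of their change in bond order on average at the transition state. The blind forecast that the transition state would be central does not hold: this is an early transition state.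

Energies close the account. Unless something else is named, an energy here is an electronic energy at ωB97M-V/def2-TZVP on geometries from B3LYP-D3(BJ)/def2-SVP in the gas phase, and a barrier is counted from the reactant at its lowest located minimum. For the whole step the calculation has a -34.1 kcal/mol reaction energy in electronic energy between the separate, relaxed molecules of the two sides at ωB97M-V/def2-TZVP//B3LYP-D3(BJ)/def2-SVP in the gas phase. The path to the transition state carries a barrier in electronic energy above the reactant at its lowest located minimum at ωB97M-V/def2-TZVP//B3LYP-D3(BJ)/def2-SVP in the gas phase that comes to 10.3 kcal/mol. The blind forecast of 33.0 kcal/mol for the barrier in electronic energy above the reactant at its lowest located minimum at ωB97M-V/def2-TZVP//B3LYP-D3(BJ)/def2-SVP in the gas phase came out 22.7 kcal/mol too high.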